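Two substituents stand on adjacent carbons of a five-membered carbon ring in the reactant: a dimethylboryl group and a cyclopropyl group. The labelled reaction is `C[B:8](C)[C@H:7]1[CH:9]=[CH:6][CH:3]=[C:1]1C1CC1>>C[B:8](C)[C@@H:9]1[CH:7]=[C:1](C2CC2)[CH:3]=[CH:6]1`. Read with its labels, the boron atom B8 stands on C7, the one saturated carbon of that ring, and C7 also carries a hydrogen. The neighbours of C7 are C1, which bears the cyclopropyl group, and C9, which bears a hydrogen. The ring holds two double bonds, C9-C6 and C3-C1, joined through the single bond C6-C3. B8 has three bonds as drawn, two to methyl carbons and one to C7.

In the product, boron stands on C9, the neighbour of C7 that carries no cyclopropyl group. B8-C9 forms and B8-C7 breaks, so the boron passes from one ring carbon to the next. C9 is now the saturated carbon, and C7 has become a doubly bonded one. Each of these two carbons keeps its hydrogen, so no hydrogen changes place in this step. The two methyl groups stay on boron, and the cyclopropyl group stays on C1. The product again has a five-membered ring with two double bonds joined through one single bond, but both double bonds stand in new positions. In the reactant C1 is bonded to the carbon that bears boron; in the product C7 lies between C1 and the carbon that bears boron.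

The drawn structures fix the bonds at the two ends of the step and say nothing of the path between them. What they leave open is how high the barrier to this step is.

No structure was relaxed in a solvent: each number there rests on single points at the gas-phase geometries and is set against the gas phase; energies are electronic, at B3LYP-D3(BJ)/def2-SVP, the barrier counted from the minimum at the reactant end of the path; 0.5 kcal/mol or less counts as about the same. The calculation gives this boron migration a barrier of 3.6 kcal/mol in the gas phase. The conductor-like model raises the barrier by 0.1 kcal/mol in acetonitrile and leaves it unchanged to the tenth of a kcal/mol in toluene: both count as about the same as in the gas phase. SMD raises the barrier by 0.1 kcal/mol in acetonitrile and lowers it by 0.1 kcal/mol in toluene: both count as about the same as in the gas phase. For each solvent the two continuum models, the conductor-like one and SMD, give barriers within 0.5 kcal/mol of each other. Charges are IAO charges. The labelled atoms are the boron atom B8 and the carbons C1, C3, C6, C7 and C9 of the ring as drawn: at them B8-C9 forms, B8-C7 breaks, C7-C1 rises to a double bond, C6-C3 rises to a double bond, C9-C6 drops to a single bond and C3-C1 drops to a single bond. The labelled atoms bear about as much charge, whatever its sign, at the transition state as at the reactant end of the path. In every 100 steps computed alike whose labelled atoms bear about as much charge, signs aside, at the transition state, acetonitrile in the conductor-like model lowers the barrier in 46, raises it in 18 and leaves it about the same in 36: this step belongs to the 36 with about the same barrier; in SMD acetonitrile leaves this step's barrier about the same.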